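Question: which bonds change in `C[C:3]#[N+:4][O-:9].CC(=O)[N:8]=[C:2]=O>>CC(=O)[n:8]1[c:3](C)[n:4][o:9][c:2]1=O`, how far have they come at the transition state, and how high is the barrier?

The bonds change in a ring of five atoms: C3, N4 and O9 from one molecule, C2 and N8 from the other. As drawn, from left to right, this step is a 1,3-dipolar cycloaddition of a nitrile oxide to an isocyanate. Partner A is `C[C:3]#[N+:4][O-:9]`, which bears C3, N4 and O9, and partner B is `CC(=O)[N:8]=[C:2]=O`, which bears C2 and N8. Two bonds form, C3-N8 and O9-C2, and these close the ring. N8-C2 drops to a single bond, and C3-N4 drops from a triple to a double bond. C3 carries a methyl group, N8 an acetyl group, and C2 a carbonyl oxygen. Nothing is lost from either molecule: every atom of both ends up in the product.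

How far apart are the two ends of each new bond at the transition state? The saddle point shows lengths of 2.24 Å for C3-N8 and 1.93 Å for O9-C2 at the transition state. In the finished ring the calculation has a C3-N8 distance of 1.40 Å at the product end of the path and an O9-C2 distance of 1.36 Å. Bond orders are Wiberg bond orders in the IAO basis and charges are IAO charges, at B3LYP-D3(BJ)/def2-SVP. How far has each bond come along its change? C3-N8 has covered 19% of the way to its product bond order at the transition state, and O9-C2 has covered 32% of the way to its product bond order. Where does that place the transition state between reactant and product? On average the two forming bonds stand at 25% of their change in bond order, and this is an early transition state. What kind of path is this? The path runs in one stage. Which partner gives electrons to the other? Partner A has given up 0.16 e of charge at the transition state, and partner B has taken up 0.16 e of charge at the transition state.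

For the energies, the setting, unless another is named: electronic energy, ωB97M-V/def2-TZVP//B3LYP-D3(BJ)/def2-SVP, the gas phase, with a barrier measured from the separated molecules. How high is the climb from the two molecules? The calculation gives a barrier of 14.8 kcal/mol above the separated molecules, in electronic energy at ωB97M-V/def2-TZVP//B3LYP-D3(BJ)/def2-SVP in the gas phase. What does it cost to bend each partner into shape, and what does their contact pay back? The 22.2 kcal/mol of electronic energy to distort partner A, the 19.7 kcal/mol of electronic energy to distort partner B and the electronic interaction energy of -29.0 kcal/mol between them add up to the barrier of 12.9 kcal/mol in electronic energy above the separated molecules at B3LYP-D3(BJ)/def2-SVP in the gas phase. The electronic distortion energy of partner A at B3LYP-D3(BJ)/def2-SVP in the gas phase, 22.2 kcal/mol, is larger than that of partner B, 19.7 kcal/mol. Where does the step end? It ends at a reaction energy of -57.4 kcal/mol between the separate, relaxed molecules of the two sides, in electronic energy at ωB97M-V/def2-TZVP//B3LYP-D3(BJ)/def2-SVP in the gas phase.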